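Which bonds have to be made and broken between the labelled atoms in `COC(=O)[N-:6][N+:3](C)=[CH2:9].c1cc([C:8]#[CH:4])ccn1>>COC(=O)[N:6]1[N:3](C)[CH2:9][CH:4]=[C:8]1c1ccncc1`?

As drawn, from left to right, this step is a 1,3-dipolar cycloaddition of an azomethine imine to an alkyne.

Two bonds are new on the product side: C9-C4 forms and N6-C8 forms. Neither molecule on the left loses a connection outright. C9-N3 drops to a single bond, and C4-C8 drops from a triple to a double bond.

Now the molecules. On the left stands the azomethine imine, a short open chain with a formal positive charge on N3 and a formal negative charge on N6. N3 carries a methyl group, N6 carries a methoxycarbonyl group, and C9 is a methylene end. Beside it stands a pyridine with an ethynyl group on the ring carbon opposite the ring nitrogen. C8 is the inner alkyne carbon, the one bearing the pyridine ring, and C4 is the outer one, bearing a hydrogen.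

On the right stands one molecule with a new five-membered ring made of N6, N3, C9, C4 and C8. The formal charges on N3 and N6 are gone, and the product is neutral as drawn. The pairing at the reacting atoms is worth noting for later: the pyridine-bearing carbon C8 ends up on the nitrogen with the methoxycarbonyl group, and the hydrogen-bearing carbon C4 ends up on the methylene carbon C9.

A reaction energy here is the product side's energy less the reactant side's, taken between the separate, relaxed molecules of the two sides; throughout this class two molecules become one; geometries, harmonic frequencies and energies are all computed at B3LYP-D3(BJ)/def2-SVP in the gas phase. A correction of +4.1 kcal/mol leads from this step's reaction energy of -66.7 kcal/mol in electronic energy to -62.6 kcal/mol with zero-point energy. Zero-point energy is what vibrations hold even at absolute zero; where two molecules join, part of their translation and rotation turns into new vibrations, which add to the product side's zero-point energy. Whatever the class, over 22,029 computed steps in which two molecules become one, the largest with 28 non-hydrogen atoms, the median correction is +4.5 kcal/mol, four in five from +3.4 kcal/mol to +5.6 kcal/mol; without a class to go by, the estimate is the electronic reaction energy plus 4.5 kcal/mol, give or take 1.1 kcal/mol. That margin comes from the classes counted, most of them cycloadditions, and holds less often outside them. Narrowed to this class (137 counted steps) the median correction is +4.4 kcal/mol and four in five fall between +4.0 kcal/mol and +4.7 kcal/mol; the step told here stands inside that range. For a further step of the class: add 4.4 kcal/mol to its electronic reaction energy to obtain the one with zero-point energy; margin 0.4 kcal/mol, that range's farthest reach from its median; a margin here is on the correction alone, not on the reaction energy's own accuracy. On this step the coarser rule gives -62.2 kcal/mol against -62.6 kcal/mol computed: 0.4 kcal/mol apart, inside the coarser rule's margin of 1.1 kcal/mol. The class's rule yields -66.7 kcal/mol plus 4.4 kcal/mol, that is -62.3 kcal/mol, and leaves 0.3 kcal/mol to the computed -62.6 kcal/mol: inside the class's margin of 0.4 kcal/mol; here the class's rule comes nearer.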